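The question is what the step `CC(C)C[N+:8]#[C-:1].C[c:10]1[n:4][n:3][c:7](C)[n:6][n:9]1>>CC(C)C/[N:8]=[C:1]1\[C@@:10]2(C)[N:4]=[N:3][C@:7]1(C)[N:6]=[N:9]2` costs at each of several levels of theory, all taken on the same optimised geometries.

Two bonds have to be made, C1-C10 and C1-C7, and no bond breaks outright as drawn. C1 carries both new bonds, and in the product it stands as a one-atom bridge between C10 and C7, the two ring carbons that bear the methyl groups. Elsewhere the drawing changes too. C1-N8 goes from a triple bond to a double bond, with the isobutyl group staying on N8. The six-membered ring of C10, N4, N3, C7, N6 and N9 gives up its alternating bonds: C10-N9, C10-N4, N6-C7 and C7-N3 each drop to a single bond, while N3-N4 and N9-N6 each rise to a double bond. As drawn, from left to right, this step is a [4+1] cycloaddition of an isocyanide to a 1,2,4,5-tetrazine.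

The saddle point and the minima on both sides were optimised at B3LYP-D3(BJ)/def2-SVP, and every other level here is a single point on those geometries. How high is the barrier at that level? What does each other level give for this saddle point, and what for the reaction energy? How far does each barrier stand from the first one?

For what comes next, barriers are counted from the separated molecules; unless something else is named they are given in electronic energy, in the gas phase, at B3LYP-D3(BJ)/def2-SVP. The optimised saddle point lies at a 13.6 kcal/mol barrier in electronic energy above the separated molecules at B3LYP-D3(BJ)/def2-SVP in the gas phase. With the basis set changed, the same geometries give a 16.7 kcal/mol barrier in electronic energy above the separated molecules at B3LYP-D3(BJ)/def2-TZVP//B3LYP-D3(BJ)/def2-SVP in the gas phase. A second functional on the original basis set gives an 8.1 kcal/mol barrier in electronic energy above the separated molecules at PBE0-D3(BJ)/def2-SVP//B3LYP-D3(BJ)/def2-SVP in the gas phase. The second functional with the second basis set yields a 10.6 kcal/mol barrier in electronic energy above the separated molecules at PBE0-D3(BJ)/def2-TZVP//B3LYP-D3(BJ)/def2-SVP in the gas phase. A third functional, again with the second basis set, yields an 18.3 kcal/mol barrier in electronic energy above the separated molecules at ωB97X-D/def2-TZVP//B3LYP-D3(BJ)/def2-SVP in the gas phase.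

Now the two ends of the step, the separated reactants and the bridged product. The optimised minima give a -6.3 kcal/mol reaction energy in electronic energy between the separate, relaxed molecules of the two sides at B3LYP-D3(BJ)/def2-SVP in the gas phase. The change of basis set gives a -2.3 kcal/mol reaction energy in electronic energy between the separate, relaxed molecules of the two sides at B3LYP-D3(BJ)/def2-TZVP//B3LYP-D3(BJ)/def2-SVP in the gas phase. The second functional on the original basis set gives a -15.6 kcal/mol reaction energy in electronic energy between the separate, relaxed molecules of the two sides at PBE0-D3(BJ)/def2-SVP//B3LYP-D3(BJ)/def2-SVP in the gas phase. With the second basis set it yields a -13.1 kcal/mol reaction energy in electronic energy between the separate, relaxed molecules of the two sides at PBE0-D3(BJ)/def2-TZVP//B3LYP-D3(BJ)/def2-SVP in the gas phase. The third functional yields a -6.4 kcal/mol reaction energy in electronic energy between the separate, relaxed molecules of the two sides at ωB97X-D/def2-TZVP//B3LYP-D3(BJ)/def2-SVP in the gas phase.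

Last come the shifts of the barrier against the level of the optimisation, in the same order. Set against B3LYP-D3(BJ)/def2-SVP, B3LYP-D3(BJ)/def2-TZVP//B3LYP-D3(BJ)/def2-SVP raises the barrier, counted from the separated molecules, by 3.1 kcal/mol, both in electronic energy in the gas phase. For the second functional on the original basis set, set against B3LYP-D3(BJ)/def2-SVP, PBE0-D3(BJ)/def2-SVP//B3LYP-D3(BJ)/def2-SVP lowers the barrier, counted from the separated molecules, by 5.5 kcal/mol, both in electronic energy in the gas phase. With the second basis set under it, set against B3LYP-D3(BJ)/def2-SVP, PBE0-D3(BJ)/def2-TZVP//B3LYP-D3(BJ)/def2-SVP lowers the barrier, counted from the separated molecules, by 3.0 kcal/mol, both in electronic energy in the gas phase. For the third functional, set against B3LYP-D3(BJ)/def2-SVP, ωB97X-D/def2-TZVP//B3LYP-D3(BJ)/def2-SVP raises the barrier, counted from the separated molecules, by 4.7 kcal/mol, both in electronic energy in the gas phase.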